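Can you take me through two reactions side by side, from the drawn structures to what the calculation says about them?

`C[C:3](O[O:12][C:2](N)=O)=[O:9]` is the starting structure of the first reaction. `C=[CH:6][CH:14](C(C)O[CH:13]=[O:5])[OH:11]` is the starting structure of the second reaction.

Take the first reaction's structure from the left. A methyl group sits on C3, and C3 is the carbon of an acetyl group: it has a double bond to O9 and a single bond to an unlabelled oxygen. That oxygen is joined to O12, and the two make up a peroxide link. O12 is joined in turn to C2, which carries an amino group and a carbonyl oxygen of its own. The molecule is an acetyl group and a carbamoyl group on the two ends of a peroxide link. All its hydrogens sit on the methyl group and the amino group, and neither group has a labelled atom.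

The second starting structure is an open chain. A vinyl group is attached through C6 to C14. C14 bears a hydroxyl group, made up of O11 and H11, and it is joined to a carbon that carries a methyl group. That carbon also carries an ether oxygen, and the ether oxygen leads on to C13, a formyl carbon with a double bond to O5. The chain therefore has a formate ester group at one end and an allylic alcohol at the other. Its hydrogens are spread out: on the vinyl group, on C14, on the carbon with the methyl group, on the methyl group itself, on C13 and on O11.

Now the ends of the two paths. `C[C:3]1([O:9][C:2](N)=O)O[O:12]1` is the product of the first reaction. `C=[CH:6][CH:13](OC(C)[CH:14]=[O:11])[OH:5]` is the product of the second reaction.

In the peroxide, C3-O12 forms and C2-O9 forms, while C2-O12 breaks. C3-O9 drops to a single bond. The carbamoyl group has moved from O12 to O9. C3 now sits in a ring of three atoms with the two peroxide oxygens, and it keeps its methyl group and gains the link to O12 as its fourth substituent. The peroxide link is still there, now inside the ring, and the acetyl carbonyl is gone. At the transition state, the reacting atoms C3, O9, C2 and O12 form a ring of four atoms.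

In the second reaction, C13-C6 forms and C14-C6 breaks. The vinyl group has moved from C14 to C13. O5-H11 forms and O11-H11 breaks, which carries H11 from O11 to O5. C14-O11 rises to a double bond, and C13-O5 drops to a single bond. C14 ends as an aldehyde carbon. C13 ends with the vinyl group, a hydroxyl group, the ether oxygen and its own hydrogen. The ether oxygen and the carbon with the methyl group keep their places in the chain. At the transition state, the reacting atoms C6, C14, O11, H11, O5 and C13 form a ring of six atoms.

Side by side, the two drawings share a motif: a group travels from one end of a link to the other, the carbamoyl group across the peroxide link in the first reaction and the vinyl group across the ether oxygen in the second reaction. In both reactions two bonds form and a carbon-oxygen double bond drops to a single bond. They part in plenty of ways. One bond breaks in the first reaction and two in the second. The first reaction closes a ring, and the second ends as an open chain with a new aldehyde group. The first structure has a nitrogen atom and a peroxide link, and the second has a carbon-carbon double bond in its vinyl group.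

Put the two lists of changing bonds next to each other, and one or more of the bonds that form or break in the second reaction end at a hydrogen atom, in the first reaction none does; both start from one molecule and end as one; the two are paired because their electronic barriers lie within 5.0 kcal/mol, their heavy atoms within three, they share no molecule and are not of one class.

All barriers here stand at ωB97M-V/def2-TZVP on geometries from B3LYP-D3(BJ)/def2-SVP in the gas phase; each barrier is counted from the minimum at the reactant end of the path. A frequency calculation at B3LYP-D3(BJ)/def2-SVP gives the zero-point and thermal terms; the temperature is 298.15 K.

The first reaction's barrier in kcal/mol: electronic energy 64.8; with zero-point energy 63.0; enthalpy 62.7; free energy (harmonic, 1 atm) 64.2; free energy (low modes after Grimme, 1 M) 63.7. The second reaction's barrier in kcal/mol: electronic energy 65.7; with zero-point energy 62.0; enthalpy 61.3; free energy (harmonic, 1 atm) 62.9; free energy (low modes after Grimme, 1 M) 62.8.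

A move of the standard state from 1 atm to 1 M changes neither free-energy barrier: one species goes in and one saddle point comes out in each reaction. What is left of the last step once the standard state is set aside, -0.5 in the first reaction and -0.1 kcal/mol in the second, is the low modes' treatment after Grimme.

In electronic energy and in free energy (low modes after Grimme, 1 M) alike the two barriers lie within 1.0 kcal/mol of each other. Zero-point energy gives +1.9, the step to enthalpy +0.4, the step to free energy -0.1 and the last step -0.4 kcal/mol to the first reaction's barrier less the second's: in sum +1.8 kcal/mol, from -0.9 kcal/mol in electronic energy to +0.9 kcal/mol in free energy (low modes after Grimme, 1 M); a plus raises the first reaction's barrier against the second's. The largest of the four parts is that of zero-point energy; that step leads in 74 of every 100 pairs of this kind (a hydrogen at the changing bonds in one reaction alone; both from one molecule to one) chosen as this one is, computed alike, in which one step leads at all. Zero-point energy shifts the second reaction's barrier by -3.7 and the first reaction's by -1.8 kcal/mol; the lower of the two steps is the second reaction's.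

O11-H11, a bond that breaks in the second reaction, sits in the hydroxyl group on C14, the carbon that also bears the vinyl group. As drawn, the first reaction starts with five bonds to hydrogen, the second with ten. The first reaction has five modes above 2,500 cm-1 in the reactant and five at the saddle point; the second has ten and nine; in both the first count equals the number of bonds to hydrogen atoms; the second reaction has one such mode fewer at its saddle point and one bond to hydrogen that breaks, O11-H11; the first reaction has none fewer and none that breaks. The modes above 2,500 cm-1 move the first reaction's barrier by -0.2 and the second's by -5.3 kcal/mol: the second reaction's part is the lower; all other modes together move the first's by -1.6 and the second's by +1.6 kcal/mol.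

The zero-point step is the lower where a hydrogen is among the atoms whose bonds form or break, as in 79 of 100 pairs of this kind; here every pair of the kind is counted, whichever step leads, and only the two zero-point steps are compared. Stretches of bonds to hydrogen make up the modes above 2,500 cm-1; the second reaction's saddle point has one such stretch fewer than the reactant, that of the bond to hydrogen that breaks, and that stretch's zero-point energy comes off the barrier; of the gap of 5.1 kcal/mol that the modes above 2,500 cm-1 put between the two zero-point steps, all other modes together close 3.2 kcal/mol again.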